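`N(Cc1c(cc(cc1)F)Cl)C(=O)Cc1c[n:6][c:8](-[c:4]2[cH:2]cc(c[c:5]2F)F)[n:1]1[CH2:7]C`
`C(F)(F)(c1cccc2[c:15]([c:12](-[c:10]3[n:17]nc(S)[n:16]3[CH2:11]COC)[cH:9]nc12)[Cl:14])F`

The part that moves in each molecule is one single bond between two rings: C8-C4 in `N(Cc1c(cc(cc1)F)Cl)C(=O)Cc1c[n:6][c:8](-[c:4]2[cH:2]cc(c[c:5]2F)F)[n:1]1[CH2:7]C`, compound P, and C10-C12 in `C(F)(F)(c1cccc2[c:15]([c:12](-[c:10]3[n:17]nc(S)[n:16]3[CH2:11]COC)[cH:9]nc12)[Cl:14])F`, compound Q. In each the step is a biaryl-type turn through the plane. Both axes leave a five-membered ring at the carbon lying between two ring nitrogens, and both enter a six-membered ring at a carbon with a ring carbon on each side. That is what the drawings share at the moving part. They part ways in the ring frames. Compound P joins an imidazole ring to a free-standing benzene ring carrying two fluorines, whereas compound Q joins a triazole ring to the pyridine ring of a quinoline, whose benzene ring carries a trifluoromethyl group. Both geometries and energies rest on OrbMol v2, a neural network potential. The flanks of each axis come next. Around C8-C4 of compound P, N1 bears a methylene carbon, N6 is bare, C5 bears a fluorine and C2 bears a hydrogen. Next to the axis of compound Q, N16 bears a methylene carbon, N17 is bare, C15 bears a chlorine and C9 bears a hydrogen. The group on N1 is an ethyl group and the group on N16 a methoxyethyl group. The ring neighbour of N1 carries a chain with an amide leading to a benzyl group with a fluorine and a chlorine, while the ring neighbour of N16 carries a thiol group. Passage through the plane then pairs the flanks off. In the flat form of compound P N1 lines up with C2, and N6 with C5. In the flat form of compound Q N16 lines up with C9, and N17 with C15.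

Compound P comes first. The twist of one ring against the other of compound P reads 1° at the saddle, against about 50° before the turn and about 65° after the turn. Where N1 of compound P passes C2, the nearest approach is H7···H2 at 1.84 Å. Gas-phase electronic energy is meant, counted from the first minimum. The turn crosses a saddle point 4.8 kcal/mol above the start for compound P. Each barrier comes from one starting conformer only. The end of compound P lies at 0.6 kcal/mol against the start, which counts as level. The potential mimics ωB97M-V with def2-TZVPD.

The second molecule is read in the same order. At the saddle point the twist of one ring against the other of compound Q comes to 1°; it is about 65° before the turn and about 70° after the turn. The torsion N16-C10-C12-C15 of compound Q is 179° in the transition state. At the saddle point, where N16 of compound Q meets C9, H11···H9 is down to 1.78 Å. At the saddle point, where N17 of compound Q meets C15, N17···Cl14 is down to 2.83 Å. Before the turn the angle C10-C12-C9 of compound Q is 119°, at the saddle point 121°, after the turn 119°. C10-C12 of compound Q moves from 1.47 Å through 1.48 Å at the saddle point to 1.47 Å. The energies give a barrier of 10.9 kcal/mol for compound Q and a barrier of 9.5 kcal/mol for the way back of compound Q. The end of compound Q lies 1.4 kcal/mol above the start. A single transition state was computed for each molecule, and others may exist. Set side by side, the two climbs compare as follows. Compound Q has the higher barrier, 6.1 kcal/mol above that of compound P. The drawings differ in the halogen beside the axis, in the ring frames and in the chains on nitrogen. These are different molecules, so a gap in barrier need not come from the axis alone.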